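Notes to self on the fragmentation of `[H]/N=N\[N:9]([CH3:8])[CH:6](N)[CH:3]=[CH2:5]`. On seeing the structures, the forecaster thought of a hydrogen shift running through a closed loop of reacting atoms. What can be read off the drawing: H8 sits on the methyl carbon C8, C8 is bonded to N9, N9 to C6, C6 to C3, and C3 carries the terminal alkene carbon C5. In the step, C5-H8 forms, H8-C8 breaks and C6-N9 breaks, which splits the molecule into `[H]/N=N\N=C` and `C/C=C\N`.

Now the reasoning behind the guesses. The forecaster reasoned that the amino group on C6 would stabilise the double bond developing at C6-C3 by conjugation. It reasoned that two nitrogens on the same carbon should weaken C6-N9 in the reactant. The forecaster argued that the chain of nitrogens on N9 would conjugate with the double bond developing at C8-N9, so that this fragment should be stabilised as well. Both effects were expected to bring the barrier below that of an all-carbon analogue. The forecaster thought that the climb would still cost something, since a strong bond to hydrogen should have to stretch while a sigma bond breaks in the same motion. For the geometry, the forecaster pictured the hydrogen roughly midway between C8 and C5, and it expected H8 to stay somewhat closer to C8. The C6-N9 bond was expected to be stretched past its normal length but not cleaved, since the forecaster thought that the heteroatoms would keep the process fairly synchronous. From those two pictures the forecaster concluded that the transition state would be central.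

On to the calculation, geometry at the start. The reacting atoms form a ring of six atoms at the saddle point, which has a single imaginary frequency of 771i cm-1. The migrating hydrogen begins with an H8-C8 distance of 1.10 Å at the reactant end of the path. At the saddle point the optimised structure has an H8-C8 distance of 1.27 Å at the transition state and a C5-H8 distance of 1.51 Å. The forecast of 1.45 Å for C5-H8 came out 0.06 Å too short, which counts as a hit. The other breaking bond goes from a C6-N9 distance of 1.48 Å at the reactant end of the path to a C6-N9 distance of 2.40 Å at the transition state. For this separation, the forecast of 2.05 Å for C6-N9 came out 0.35 Å too short.

How far has each bond come? A convention for the notes: the bond orders are of Wiberg's kind, in the IAO basis and the charges are IAO charges, at B3LYP-D3(BJ)/def2-SVP. C5-H8 stands at 36% of its change in bond order at the transition state, and H8-C8 stands at 38% of its change in bond order. C6-N9 stands at 79% of its change in bond order. The step is thus less synchronous than the forecaster expected, with the breaking of C6-N9 running ahead of the hydrogen shift. As for the mean, the three forming and breaking bonds have made 51% of their change in bond order on average. On the place of the saddle point along the path, the blind forecast that the transition state would be central holds: the transition state is central.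

Energies close the notes. Convention: the level is M06-2X/def2-TZVP//B3LYP-D3(BJ)/def2-SVP in the gas phase and the energies are given in electronic energy, unless something else is named; a barrier is counted from the minimum at the reactant end of the path. The fragmentation comes with a 9.0 kcal/mol reaction energy in electronic energy between the minima at the two ends of the path at M06-2X/def2-TZVP//B3LYP-D3(BJ)/def2-SVP in the gas phase. The climb to the saddle point comes out as a 48.0 kcal/mol barrier in electronic energy above the minimum at the reactant end of the path at M06-2X/def2-TZVP//B3LYP-D3(BJ)/def2-SVP in the gas phase. The blind forecast of 38.0 kcal/mol for the barrier in electronic energy above the minimum at the reactant end of the path at M06-2X/def2-TZVP//B3LYP-D3(BJ)/def2-SVP in the gas phase came out 10.0 kcal/mol too low.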